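In `Cc1ccc([N:4]=[N+:9]=[N-:1])cc1.C/[CH:7]=[CH:2]\C=O>>Cc1ccc([N:4]2[N:9]=[N:1][C@H:7](C)[C@@H:2]2C=O)cc1`, N4 of the azide bears the tolyl ring, C2 of the alkene bears the aldehyde group, and C7 bears a methyl group. The new bonds are N4-C2 and N1-C7, C2-C7 and N4-N9 each drop to a single bond, and the product holds a five-membered ring of N4, N9, N1, C7 and C2.

As drawn, from left to right, this step is a 1,3-dipolar cycloaddition of an azide to an alkene.

The forecaster reasoned that the aldehyde group would make C7 the electrophilic end of the alkene. It mistook N1 for the nucleophilic end, which in an azide is the substituted nitrogen, here N4. On that premise, pairing N1 with C7 should lower the barrier relative to a plain alkene. The forecaster expected the cis placing of the methyl and aldehyde groups to work against the approaching azide. It judged that bending the linear azide would be the main cost of the barrier. The forecaster argued that turning two pi bonds into two sigma bonds should release much energy. It reasoned that the loss of azide delocalisation and of some conjugation with the aldehyde group should reduce that gain. The adjacent cis substituents on the ring were thought to reduce it as well.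

To put numbers to the step, energies are given in electronic energy at ωB97M-V/def2-TZVP//B3LYP-D3(BJ)/def2-SVP in the gas phase and a barrier is counted from the separated molecules, unless something else is named. The calculation gives a barrier of 18.6 kcal/mol at ωB97M-V/def2-TZVP//B3LYP-D3(BJ)/def2-SVP in the gas phase, in electronic energy, above the separated molecules. For this saddle point, the blind forecast of 18.0 kcal/mol for the barrier in electronic energy above the separated molecules at ωB97M-V/def2-TZVP//B3LYP-D3(BJ)/def2-SVP in the gas phase came out 0.6 kcal/mol too low, which counts as a hit.

The same saddle point can be quoted in other kinds of energy. The first correction yields a barrier of 19.6 kcal/mol at ωB97M-V/def2-TZVP//B3LYP-D3(BJ)/def2-SVP in the gas phase, in electronic energy with zero-point energy, above the separated molecules. Thermal terms then bring a barrier of 19.1 kcal/mol at ωB97M-V/def2-TZVP//B3LYP-D3(BJ)/def2-SVP in the gas phase, in enthalpy, above the separated molecules.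

The free energy of activation is the difference in Gibbs free energy between the saddle point and the separated reactants, at a stated temperature and standard state.

The harmonic treatment gives a barrier of 32.3 kcal/mol at ωB97M-V/def2-TZVP//B3LYP-D3(BJ)/def2-SVP in the gas phase, in free energy (harmonic, 1 atm), above the separated molecules. Its counterpart in the other standard state is a barrier of 30.4 kcal/mol at ωB97M-V/def2-TZVP//B3LYP-D3(BJ)/def2-SVP in the gas phase, in free energy (harmonic, 1 M), above the separated molecules. With the low modes handled differently, the calculation arrives at a barrier of 33.3 kcal/mol at ωB97M-V/def2-TZVP//B3LYP-D3(BJ)/def2-SVP in the gas phase, in free energy (low modes after Grimme, 1 atm), above the separated molecules. The last variant stands at a barrier of 31.4 kcal/mol at ωB97M-V/def2-TZVP//B3LYP-D3(BJ)/def2-SVP in the gas phase, in free energy (low modes after Grimme, 1 M), above the separated molecules.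

Turning to the level of theory, with the saddle point and the minima on both sides kept as optimised at B3LYP-D3(BJ)/def2-SVP, the barrier in electronic energy above the separated molecules in the gas phase comes to 13.2 kcal/mol at B3LYP-D3(BJ)/def2-SVP, 19.1 kcal/mol at B3LYP/6-31G(d), 14.9 kcal/mol at PBE0-D3(BJ)/def2-TZVP, 17.6 kcal/mol at ωB97X-D/def2-SVP and 18.6 kcal/mol at ωB97M-V/def2-TZVP. Set against B3LYP-D3(BJ)/def2-SVP, B3LYP/6-31G(d)//B3LYP-D3(BJ)/def2-SVP raises the barrier, counted from the separated molecules, by 5.9 kcal/mol; both barriers are in electronic energy in the gas phase. In the same comparison, set against B3LYP-D3(BJ)/def2-SVP, PBE0-D3(BJ)/def2-TZVP//B3LYP-D3(BJ)/def2-SVP raises the barrier, counted from the separated molecules, by 1.7 kcal/mol; both barriers are in electronic energy in the gas phase. Likewise, set against B3LYP-D3(BJ)/def2-SVP, ωB97X-D/def2-SVP//B3LYP-D3(BJ)/def2-SVP raises the barrier, counted from the separated molecules, by 4.4 kcal/mol; both barriers are in electronic energy in the gas phase.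

Continuum solvent enters last. Going from the gas phase to a conductor-like polarizable continuum model of acetonitrile at B3LYP-D3(BJ)/def2-SVP, in electronic energy, moves the barrier, counted from the separated molecules, by 0.6 kcal/mol: the two values count as about the same. With the other model of that solvent, going from the gas phase to the SMD (solvation model based on density) continuum model of acetonitrile at B3LYP-D3(BJ)/def2-SVP, in electronic energy, moves the barrier, counted from the separated molecules, by 0.7 kcal/mol: the two values count as about the same. For the second solvent, going from the gas phase to a conductor-like polarizable continuum model of toluene at B3LYP-D3(BJ)/def2-SVP, in electronic energy, moves the barrier, counted from the separated molecules, by 0.3 kcal/mol: the two values count as about the same. With its other model, going from the gas phase to the SMD (solvation model based on density) continuum model of toluene at B3LYP-D3(BJ)/def2-SVP, in electronic energy, moves the barrier, counted from the separated molecules, by 0.6 kcal/mol: the two values count as about the same.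

The step leads on to the product. The path spans a reaction energy of -23.3 kcal/mol at ωB97M-V/def2-TZVP//B3LYP-D3(BJ)/def2-SVP in the gas phase, in electronic energy, between the minima at the two ends of the path. The geometry's own level gives a reaction energy of -17.1 kcal/mol at B3LYP-D3(BJ)/def2-SVP in the gas phase, in electronic energy, between the minima at the two ends of the path. The separated species show a reaction energy of -28.6 kcal/mol at ωB97M-V/def2-TZVP//B3LYP-D3(BJ)/def2-SVP in the gas phase, in electronic energy, between the separate, relaxed molecules of the two sides. The blind forecast of -29.0 kcal/mol for the reaction energy in electronic energy between the separate, relaxed molecules of the two sides at ωB97M-V/def2-TZVP//B3LYP-D3(BJ)/def2-SVP in the gas phase came out 0.4 kcal/mol too low, which counts as a hit.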